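`CO[C:3](CCCC/[CH:4]=[CH:1]/[CH:8]=[CH2:2])=[CH2:6]`

Notes on this one, for later use. C3 carries the methoxy group, the methylene end C6 and the start of a four-carbon tether. The far end of that tether sits on C4, the substituted end of the diene C4, C1, C8, C2, while C2 is a bare methylene end. The reaction as drawn: `CO[C:3](CCCC/[CH:4]=[CH:1]/[CH:8]=[CH2:2])=[CH2:6]>>CO[C@@:3]12CCCC[C@@H:4]1[CH:1]=[CH:8][CH2:2][CH2:6]2`. The step drawn here, read from left to right, is an intramolecular Diels-Alder reaction.

Reading the two sides: C2-C6 forms and C4-C3 forms, so two bonds form. C8-C1 gains double-bond character, and C2-C8, C1-C4 and C6-C3 each drop to a single bond. The drawn bicycle has two six-membered rings sharing one bond.

Now what one would guess from the structures alone. The forecaster reasoned that neither partner was strongly polarized toward the other. It thought the tether would lower the barrier somewhat against an intermolecular case. It reasoned that the alkoxy group would not pair productively with an unactivated diene, so the gain should stay limited. The forecaster judged the height of the barrier from those points. The forecaster reasoned that C3 would be the less accessible terminus, and mistook it for the more electron-rich one, which in this enol ether is C6. Bond formation at C3 should lag, while the unsubstituted pair C2 and C6 should approach first. The forecaster expected C2-C6 to change before C4-C3. The forecaster pictured a single concerted stage. A moderately exothermic cycloaddition should place that transition state roughly midway along the path.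

Now the path, from the reactant end onward. For everything below, the level is B3LYP-D3(BJ)/def2-SVP in the gas phase, the energies are given in electronic energy and a barrier is counted from the minimum at the reactant end of the path, unless something else is named. Also, by bond order is meant the Wiberg bond order in the IAO basis. Keep an eye on C2-C6 and C4-C3 from here on. For these two, 26% into the stretch of the path in which the bonds change, the electronic energy at B3LYP-D3(BJ)/def2-SVP in the gas phase stands at 16.7 kcal/mol above the minimum at the reactant end of the path; C2-C6 is 2.35 Å long (bond order 0.19), C4-C3 is 2.52 Å long (0.13).

Where does the transition state lie? The transition state comes at 43% of the stretch of the path in which the bonds change. The blind forecast that the transition state would be central does not hold: judged by how far the bond changes have come at the transition state, 36% on average (under 40% early, over 60% late), the transition state is early; the per cent of the stretch says where it lies on the way, which is another measure.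

How high is the climb? The calculation finds a barrier that comes to 26.4 kcal/mol above the minimum at the reactant end of the path, in electronic energy at ωB97M-V/def2-TZVP//B3LYP-D3(BJ)/def2-SVP in the gas phase. Against that stands a barrier that comes to 20.3 kcal/mol above the minimum at the reactant end of the path, in electronic energy at B3LYP-D3(BJ)/def2-SVP in the gas phase. The blind forecast of 26.0 kcal/mol for the barrier in electronic energy above the minimum at the reactant end of the path at B3LYP-D3(BJ)/def2-SVP in the gas phase lies 5.7 kcal/mol over the calculated value.

The blind forecast that C2-C6 would change before C4-C3 along the path has the numbers leaning its way: they put C2-C6 ahead, though not by enough on every measure for a firm call. On the overall shape of the path, the forecast that the path would run in one stage holds: the path runs in one stage.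

Back to C2-C6 and C4-C3: 50% into the stretch of the path in which the bonds change, the electronic energy at B3LYP-D3(BJ)/def2-SVP in the gas phase stands at 19.4 kcal/mol above the minimum at the reactant end of the path; C2-C6 is 2.08 Å long (bond order 0.55), C4-C3 is 2.30 Å long (0.38). The path goes on beyond the point at 50% of that stretch: the energy there is still 54.3 kcal/mol above the minimum at the product end of the path. For the whole step there is a reaction energy that comes to -34.9 kcal/mol between the minima at the two ends of the path, in electronic energy at B3LYP-D3(BJ)/def2-SVP in the gas phase.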